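`CCOc1cccc[c:5]1[O:2]/[CH:6]=[N:7]/C`

An aromatic ring carries an ethoxy group on one carbon and, on the neighbouring ring carbon C5, the oxygen O2. From O2 the chain goes on to C6, a carbon that bears one hydrogen, and C6 is joined by a double bond to N7. N7 carries a methyl group. Which of these atoms end up bonded to which? The reaction as drawn settles that: `CCOc1cccc[c:5]1[O:2]/[CH:6]=[N:7]/C>>CCOc1cccc[c:5]1[N:7](C)[CH:6]=[O:2]`

As drawn, from left to right, this step is a Chapman rearrangement.

On the right-hand side, C5 holds N7 in the place where O2 stood. The link that joins the ring to the chain has moved from an oxygen to a nitrogen. N7 now bears three groups: the ring through C5, the methyl group and C6. C6 keeps its hydrogen and both its neighbours, and O2 is left on C6 alone. C5-N7 forms and C5-O2 breaks. O2-C6 rises to a double bond and C6-N7 drops to a single bond. The ring has six carbons on both sides of the arrow, and the ethoxy group stays on its carbon.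

How many stages does the path have, with two bonds at one ring carbon to exchange? The path runs in one stage.

What do the energy and the atoms at C5 show along that path? For the energies that come, unless something else is named, an energy here is an electronic energy at B3LYP-D3(BJ)/def2-SVP in the gas phase, and a barrier is counted from the minimum at the reactant end of the path. The bond orders are of Wiberg's kind, in the IAO basis. The place to look is the pair of distances at C5: at 23% of the stretch of the path in which the bonds change the electronic energy at B3LYP-D3(BJ)/def2-SVP in the gas phase is 34.2 kcal/mol above the minimum at the reactant end of the path, with C5-N7 at 2.05 Å (bond order 0.20), C5-O2 at 1.55 Å (0.81).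

Where does the transition state lie? The transition state lies at 47% of the stretch of the path in which the bonds change, and judged by how far the bond changes have come, the transition state is central.

How high does it stand? Here the calculation finds a 43.6 kcal/mol barrier in electronic energy above the minimum at the reactant end of the path at B3LYP-D3(BJ)/def2-SVP in the gas phase. Beside that stands a 45.4 kcal/mol barrier in electronic energy above the minimum at the reactant end of the path at ωB97M-V/def2-TZVP//B3LYP-D3(BJ)/def2-SVP in the gas phase.

What is there to see at C5 at the transition state itself? At 47% of the stretch of the path in which the bonds change the electronic energy at B3LYP-D3(BJ)/def2-SVP in the gas phase is 43.6 kcal/mol above the minimum at the reactant end of the path, with C5-N7 at 1.88 Å (bond order 0.48), C5-O2 at 1.76 Å (0.54).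

Two bonds meet at this one carbon, one forming and one breaking. Do they change together or one after the other? C5-N7 reaches half of its change at 48% of the stretch of the path in which the bonds change, and C5-O2 reaches half of its change at 50% of that stretch.

Past the transition state, what remains of the link from C5 to O2, and what has the link to N7 become? At 75% of the stretch of the path in which the bonds change the electronic energy at B3LYP-D3(BJ)/def2-SVP in the gas phase is 27.2 kcal/mol above the minimum at the reactant end of the path, with C5-N7 at 1.67 Å (bond order 0.82), C5-O2 at 2.01 Å (0.17). At 75% of that stretch the path is not yet at its end: the energy there lies 49.9 kcal/mol above the minimum at the product end of the path. The step has a reaction energy of -22.7 kcal/mol in electronic energy between the minima at the two ends of the path at B3LYP-D3(BJ)/def2-SVP in the gas phase.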